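Exam question: in the loss of carbon dioxide from the ring compound below, which bonds change between which atoms, how high is the barrier of the step, and what margin belongs on a further reaction of the same class?

In the reactant `C[n:9]1[n:7][c:6](-c2ccccc2F)[o:8][c:4]1=O`, a methyl group sits on N9, an ortho-fluorophenyl group on C6 and a carbonyl oxygen on C4, while N7 and O8 bear no substituent. Written as a whole, the step is `C[n:9]1[n:7][c:6](-c2ccccc2F)[o:8][c:4]1=O>>C[N-:9][N+:7]#[C:6]c1ccccc1F.O=[C:4]=[O:8]`. The step drawn here, read from left to right, is a loss of carbon dioxide from a 1,3,4-oxadiazol-2(3H)-one to a nitrile imine.

The ring of the reactant has five members. Its sequence of atoms is N9, N7, C6, O8, C4, with C4 bonded again to N9. N9 has three neighbours: the methyl carbon, N7 and C4. C6 also has three: a carbon of the aryl group, N7 and O8. C4 has N9, O8 and the carbonyl oxygen. With localised bonds, the ring holds a double bond between C6 and N7, and single bonds at N7-N9, N9-C4, C4-O8 and C6-O8.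

Two bonds break: C6-O8 and N9-C4. These two bonds share no atom, and breaking both cuts the ring into two molecules. One holds C4, O8 and the carbonyl oxygen; the other holds N9, N7, C6 and their substituents.

C4-O8 rises to a double bond, so C4 now bears two double bonds to oxygen in carbon dioxide. C6-N7 rises to a triple bond, and C6 now bears that bond and the aryl group. N7 carries a formal positive charge and N9, still bearing its methyl group, a formal negative charge; the bond between N7 and N9 is drawn single on both sides.

Counted from the reactant at its lowest located minimum; in this class one molecule passes through the saddle point; all at B3LYP-D3(BJ)/def2-SVP, geometries and harmonic frequencies too, as an ideal gas at 298.15 K and 1 atm. Added here are the changes in zero-point energy and thermal enthalpy and the entropy term, which is minus the temperature times the change in entropy. A correction of -4.5 kcal/mol leads from 53.0 kcal/mol in electronic energy to 48.5 kcal/mol in free energy. One molecule keeps its translation and nearly all its rotation: the entropy term alone comes to -2.1 kcal/mol. Over 83 counted reactions of the class: a median of -5.0 kcal/mol, -5.7 kcal/mol to -4.2 kcal/mol for four in five; here it lies inside that range. Taking 5.0 kcal/mol off the electronic barrier of each of these reactions gave the one in free energy to within 0.8 kcal/mol in at least four cases in five: the margin to keep. Here: 53.0 kcal/mol less 5.0 kcal/mol leaves 48.0 kcal/mol, against 48.5 kcal/mol computed: 0.5 kcal/mol apart, inside the margin.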